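The reactant `C[C:4](/C=C/N)=[O+:9]/[O-:5]` is built around the carbon C4. As drawn, C4 bears a methyl group and a vinyl chain whose outer carbon carries an amino group, and it is joined by a double bond to the oxygen O9. O9 has a formal positive charge and is bonded in turn to the terminal oxygen O5, which has a formal negative charge. C4, O9 and O5 thus make a chain of three atoms, with O5 at its free end and with no bond between O5 and C4. In the product `C[C:4]1(/C=C/N)[O:5][O:9]1` the two formal charges are gone, the methyl group and the aminovinyl chain still stand on C4, and the two oxygens are still bonded to each other. The whole change, `C[C:4](/C=C/N)=[O+:9]/[O-:5]>>C[C:4]1(/C=C/N)[O:5][O:9]1`, takes place within one molecule.

Comparing the two drawings shows what has to happen. C4-O5 forms, and the chain of three atoms becomes a ring. The product ring has three members, one carbon and two oxygens. C4-O9 drops to a single bond, so that C4 ends with four single bonds. The link between the two oxygens is a single bond in both drawings, and the substituents on C4 are the same on both sides.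

Several things remain open that the drawings do not tell. How high is the barrier to the ring closure? Where on the path does the transition state lie? How long is the contact between C4 and O5 at successive points of the path, and how much of a bond is it there? Does the change run in a single sweep or in separate episodes?

Two conventions are needed to follow the path. For the energies, energies are given in electronic energy at B3LYP-D3(BJ)/def2-SVP in the gas phase, unless something else is named, and a barrier is counted from the minimum at the reactant end of the path. For the bonding, by bond order is meant the Wiberg bond order in the IAO basis, by charge the IAO charge.

The walk begins at the reactant end of the stretch, and the thing to look at there is the distance between the terminal oxygen and the carbon. In the calculation, at 1% of the stretch of the path in which the bonds change the electronic energy at B3LYP-D3(BJ)/def2-SVP in the gas phase is 25.7 kcal/mol above the minimum at the reactant end of the path, with C4-O5 at 2.07 Å (bond order 0.24). The next question is the place of the saddle point, and the transition state comes at 8% of the stretch of the path in which the bonds change. Judged by how far the bond changes have come, the transition state is early. The climb itself comes out as a barrier of 25.9 kcal/mol in electronic energy above the minimum at the reactant end of the path at B3LYP-D3(BJ)/def2-SVP in the gas phase. A single-point energy on the same geometries gives a barrier of 23.4 kcal/mol in electronic energy above the minimum at the reactant end of the path at ωB97M-V/def2-TZVP//B3LYP-D3(BJ)/def2-SVP in the gas phase.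

Beyond the saddle point the same contact is the one to watch, now with an eye on how much bond it has become. For the new bond, C4-O5 is half changed at 46% of the stretch of the path in which the bonds change. Close to that place on the path, at 47% of the stretch of the path in which the bonds change the electronic energy at B3LYP-D3(BJ)/def2-SVP in the gas phase is 19.9 kcal/mol above the minimum at the reactant end of the path, with C4-O5 at 1.81 Å (bond order 0.56). As for the course of the whole change, along the path the bonds change in one stage.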